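The bonds to be made and broken, named by their atom labels, are read off the reaction as drawn: `N#C[C:5]#[N+:3][O-:7].C/[CH:1]=[CH:2]\Cl>>C[C@@H:1]1[O:7][N:3]=[C:5](C#N)[C@@H:2]1Cl`. As drawn, from left to right, this step is a 1,3-dipolar cycloaddition of a nitrile oxide to an alkene. C5-C2 and O7-C1 are the two new bonds, and no bond is lost outright. On the left stands the nitrile oxide `N#C[C:5]#[N+:3][O-:7]`, in which O7 carries the formal negative charge, N3 carries the formal positive charge, and C5 bears a cyano group. Its partner is the alkene `C/[CH:1]=[CH:2]\Cl`, in which C1 bears a methyl group and C2 bears a chlorine atom, the two substituents cis across the double bond as drawn. C5-C2 joins the cyano-bearing carbon to the chlorine-bearing carbon, and O7-C1 joins the oxygen to the methyl-bearing carbon. The triple bond C5-N3 becomes a double bond, and C2-C1 drops to a single bond. The product `C[C@@H:1]1[O:7][N:3]=[C:5](C#N)[C@@H:2]1Cl` is an uncharged five-membered ring with stereocentres at C1 and C2. The geometries come from B3LYP-D3(BJ)/def2-SVP and stay the same at both levels; reaction energies are differences between the separate, relaxed molecules of the two sides; the comparison is of electronic energies in the gas phase. At B3LYP/def2-SVP this step's reaction energy is -35.5 kcal/mol; at B3LYP-D3(BJ)/def2-SVP it is -41.5 kcal/mol, a shift of -6.0 kcal/mol. For this class (1,539 counted steps), the median shift is -7.3 kcal/mol, with eight of ten between -8.8 kcal/mol and -5.9 kcal/mol; this step, one of those counted, lies inside that span. Given a further step of the class, take 7.3 kcal/mol off the value at B3LYP/def2-SVP, and the result estimates that step's reaction energy at B3LYP-D3(BJ)/def2-SVP; 1.5 kcal/mol is the margin (how far that span reaches from its median); such a margin covers the move from one level to the other and says nothing of the error left at the second. Worked on this step, -35.5 kcal/mol less 7.3 kcal/mol makes -42.8 kcal/mol, against -41.5 kcal/mol at B3LYP-D3(BJ)/def2-SVP, a gap of 1.3 kcal/mol, inside the margin. This step's reaction energy is better taken from ωB97M-V/def2-TZVP, which on the same geometries gives -51.1 kcal/mol.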